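`C1CCC(/[CH:8]=[CH:2]\[CH2:1][O:3][C:5]#[N:4])C1>>C1CCC([C@@H:8]([N:4]=[C:5]=[O:3])[CH:2]=[CH2:1])C1`

`COC(=O)c1ccc(/[CH:8]=[CH:2]\[CH2:1][O:3][C:5]#[N:4])cc1>>COC(=O)c1ccc([C@@H:8]([CH:2]=[CH2:1])[N:4]=[C:5]=[O:3])cc1`

The two reactions shown share their class: either one, taken from left to right as drawn, is a [3,3]-sigmatropic rearrangement of an allylic cyanate or thiocyanate to an isocyanate or isothiocyanate.

One group separates the two reactions: C8 carries a cyclopentyl ring in the cyclopentyl member and a benzene ring bearing a methoxycarbonyl group in the 4-(methoxycarbonyl)phenyl member. On the left-hand side of each reaction stands an allylic cyanate: the methylene carbon C1 carries O3, O3 is bonded to C5, and C5 ends in a triple bond to N4, while C1 is joined to C2 and C2 is double-bonded to C8. On the right-hand side stands an isocyanate, with the nitrogen N4 attached to C8 and C8 also carrying an alkene that ends in the methylene carbon C1.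

In both reactions the N4-C8 bond forms and the O3-C1 bond breaks. C2-C8 drops to a single bond, and C1-C2 rises to a double bond. C5-O3 rises to a double bond, and N4-C5 goes from triple to double.

The changed group sits directly on C8, one of the atoms whose bonds change, on both sides of each reaction. In the cyclopentyl member a carbon of the five-membered ring is the atom bonded to C8. In the 4-(methoxycarbonyl)phenyl member a benzene ring carbon is bonded to C8, and the ester group stands further off, at the ring position opposite that carbon.

What is compared throughout is the reaction energy at B3LYP-D3(BJ)/def2-SVP in the gas phase; neither kind of energy has structures of its own: structures and harmonic frequencies are those of B3LYP-D3(BJ)/def2-SVP; which member has the lower, that is the more negative, reaction energy is said only for differences above 1.0 kcal/mol; one definition serves both members: right-hand side less left-hand side, taken between the reactant and the product, each at its lowest located minimum; the conditions behind a free energy are an ideal gas at 1 atm for each molecule, and 298.15 K.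

The cyclopentyl member's reaction energy in electronic energy amounts to -30.2 kcal/mol, the 4-(methoxycarbonyl)phenyl member's to -27.6 kcal/mol; the difference comes to 2.6 kcal/mol, and the lower value belongs to the cyclopentyl member.

The reaction energies in free energy are -28.6 kcal/mol (the cyclopentyl member) and -28.8 kcal/mol (the 4-(methoxycarbonyl)phenyl member); the two differ by 0.2 kcal/mol: too close to call.

Subtracting the cyclopentyl member's reaction energy from the 4-(methoxycarbonyl)phenyl member's gives the energy of a formal exchange: the 4-(methoxycarbonyl)phenyl member's reaction forwards, the cyclopentyl member's backwards.

On going from electronic energy to free energy the reaction energy of the cyclopentyl member shifts by +1.6 kcal/mol, the one of the 4-(methoxycarbonyl)phenyl member by -1.2 kcal/mol; the difference was +2.6 kcal/mol and becomes -0.2 kcal/mol: a change of 2.8 kcal/mol.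

In this class, where 205 pairs of 147 reactions are counted, by size, reaction energies shift by 0.6 kcal/mol in the median and differences change by 0.7 kcal/mol; eight in ten differences change by no more than 1.3 kcal/mol; for the 151 pairs that can be ranked in electronic energy, the ranking in free energy is the same in 121, reversed in none and too close to call in 30; this pair is part of that count.

Looking ahead to the next pair of this class, no correction is applied: the difference in electronic energy is taken over in free energy, and eight times out of ten that misses by 1.3 kcal/mol or less; in 121 of the 151 ranked pairs the lower member stays the same; here the difference is no steadier than a single reaction energy, whose median shift is 0.6 kcal/mol against 0.7 kcal/mol; whether the harmonic treatment is right in itself, these counts do not say.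

This pair's own difference changes by 2.8 kcal/mol between the two settings, outside the rule's 1.3 kcal/mol; the ranking that can be given in electronic energy, with the cyclopentyl member lower, is too close to call in free energy.

How often such an estimate holds was counted on some computed cases of the class; for further cases it may hold less often.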